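In `O=C(C(F)(F)F)[C:8]1=[CH:12][CH:4]=[CH:6][CH2:11][CH2:3]1.C[C:5]#[C:10]C>>O=C(C(F)(F)F)[c:8]1[cH:12][cH:4][cH:6][cH:11][cH:3]1.C/[CH:5]=[CH:10]\C`, do the two moving hydrogens travel in one go, or one at a time?

The step drawn here, read from left to right, is a concerted transfer of two hydrogens from a cyclohexadiene to an alkyne. Partner A is `O=C([C:8]1=[CH:12][CH:4]=[CH:6][CH2:11][CH2:3]1)C(F)(F)F`, which bears H3, C3, C4, C6, C8, H11, C11 and C12, and partner B is `C[C:5]#[C:10]C`, which bears C5 and C10.

Reading the drawing: the ring of partner A has six carbons, and C3 and C11 are its two neighbouring saturated carbons. H3 sits on C3 and H11 sits on C11. The trifluoroacetyl group is bonded to C8, and C8 neighbours C3, so the two carbons giving up hydrogen are different. Partner B is a four-carbon alkyne with a methyl group on each of C5 and C10. Two bonds break, H11-C11 and C3-H3. Two bonds form, H11-C5 and H3-C10. C5-C10 drops to a double bond, and the ring comes out as a benzene ring.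

Open points for these notes: do the two departing hydrogens behave differently, with the acyl group nearer to one of them? Where between the two ends does the saddle point lie? Which partner gives up charge? What does all this cost?

Start with the geometry. The saddle point shows H11-C5 at 1.45 Å and H3-C10 at 1.50 Å and H11-C11 at 1.30 Å and C3-H3 at 1.24 Å at the transition state. Charges are IAO charges and bond orders are Wiberg bond orders in the IAO basis, at B3LYP-D3(BJ)/def2-SVP. For the bonds to the ring, the bond order of H11-C11 at the transition state, 0.55, is smaller than that of C3-H3, 0.62, and for the new bonds, the bond order of H3-C10 at the transition state, 0.30, is smaller than that of H11-C5, 0.36. For each hydrogen in transit, H11-C11 and H11-C5 are about equally far along at the transition state, and C3-H3 and H3-C10 are about equally far along at the transition state. The four forming and breaking bonds have made 36% of their change in bond order on average at the transition state, and the transition state is early.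

Back to the opening question. Along the path the bonds change in one stage, with a synchronicity of 0.94 at the transition state. Along the path H11-C11 and C3-H3 change together, and along the path H11-C5 and H3-C10 change together.

Which way does charge go? Partner A has given up 0.03 e of charge at the transition state, and partner B has taken up 0.03 e of charge at the transition state. For the orbitals, the gap from the HOMO of partner B to the LUMO of partner A at B3LYP-D3(BJ)/def2-SVP, 4.1 eV, is smaller than the gap from the HOMO of partner A to the LUMO of partner B at B3LYP-D3(BJ)/def2-SVP, 8.2 eV.

Now the cost. Barriers are counted from the complex of the two partners; unless something else is named they are given in electronic energy, in the gas phase, at ωB97M-V/def2-TZVP//B3LYP-D3(BJ)/def2-SVP. The calculation gives a 40.1 kcal/mol barrier above the complex of the two partners, in electronic energy at ωB97M-V/def2-TZVP//B3LYP-D3(BJ)/def2-SVP in the gas phase.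

What does bending each partner into shape take? The electronic distortion energy of partner B at B3LYP-D3(BJ)/def2-SVP in the gas phase, 16.1 kcal/mol, is smaller than that of partner A, 28.0 kcal/mol. Set against that stands an electronic interaction energy of -20.1 kcal/mol between the two distorted partners at the transition state at B3LYP-D3(BJ)/def2-SVP in the gas phase.

And where does the step end? The path closes with a reaction energy between the minima at the two ends of the path, in electronic energy at ωB97M-V/def2-TZVP//B3LYP-D3(BJ)/def2-SVP in the gas phase that comes to -41.4 kcal/mol.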